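`CC(C)(C)[N+:4](=[CH2:1])[O-:2].C[C:3]#[CH:5]>>CC(C)(C)[N:4]1[CH2:1][C:3](C)=[CH:5][O:2]1`

`CC(C)(C)[N+:4](=[CH2:1])[O-:2].Cl[C:3]#[CH:5]>>CC(C)(C)[N:4]1[CH2:1][C:3](Cl)=[CH:5][O:2]1`

As drawn, from left to right, either reaction is a 1,3-dipolar cycloaddition of a nitrone to an alkyne.

The methyl member and the chloro member start from the same nitrone, and that is where I begin on the drawing. Its methylene end, C1, is double-bonded to N4, a positively charged nitrogen that also carries a tert-butyl group and O2, the negatively charged oxygen. The other partner is a terminal alkyne: propyne in the methyl member, chloroacetylene in the chloro member. In each, C3 is the inner alkyne carbon and C5 is the end that bears hydrogen. The new bonds are the same two in both: C1-C3 forms, and O2-C5 forms. Nothing breaks apart as drawn. C1-N4 drops to a single bond, and C3-C5 drops to a double bond. The one group that differs sits on C3, an atom that gains a bond: a methyl group in the methyl member, a chlorine atom in the chloro member. Each product is a neutral five-membered ring of N4, C1, C3, C5 and O2, with its double bond between C3 and C5.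

One set of geometries, from B3LYP-D3(BJ)/def2-SVP, serves both levels; no lower barrier is named where the two lie within 1.0 kcal/mol; the numbers compared are electronic energies in the gas phase; the zero of both barriers is the separated molecules.

At B3LYP-D3(BJ)/def2-SVP one finds a barrier of 11.3 kcal/mol for the methyl member and of 8.2 kcal/mol for the chloro member; the gap is 3.1 kcal/mol, and the lower barrier is the chloro member's.

At B3LYP-D3(BJ)/def2-TZVP, the methyl member has a barrier of 15.6 kcal/mol and the chloro member one of 12.2 kcal/mol; the chloro member's is the lower by 3.4 kcal/mol.

With the change of level the methyl member's barrier moves by +4.3 kcal/mol and the chloro member's by +4.0 kcal/mol; the chloro member's barrier less the methyl member's makes a gap of -3.1 kcal/mol before the change and of -3.4 kcal/mol after, a move of 0.3 kcal/mol.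

For the 266 pairs counted in this class, which 274 reactions make up, barriers move by 4.9 kcal/mol in the median, gaps by 0.4 kcal/mol, each taken without its sign; in eight of ten pairs the gap moves by 0.8 kcal/mol at most; the order that is called at B3LYP-D3(BJ)/def2-SVP, in 183 pairs, stands at B3LYP-D3(BJ)/def2-TZVP in 165, is turned round in none and is too close to call in 18; this pair is one of those counted.

As for a further pair of this class, what the gap is at B3LYP-D3(BJ)/def2-SVP serves as the estimate at B3LYP-D3(BJ)/def2-TZVP, and 0.8 kcal/mol is what eight of ten keep within; against a gap's 0.4 kcal/mol, a barrier's own median move is 4.9 kcal/mol: twice as much or more; the 0.8 kcal/mol comes from the spread of the gaps' moves and holds nothing of the error of either level.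

With 0.3 kcal/mol, the move of this pair's gap lies within the 0.8 kcal/mol that eight of ten keep; the pair's order holds: the chloro member has the lower barrier at B3LYP-D3(BJ)/def2-SVP and at B3LYP-D3(BJ)/def2-TZVP.

How often such an estimate holds was counted on some computed cases of the class; for further cases it may hold less often.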